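I read the left side of each drawing, one after the other: `O[C@H]1C[C@@H:5]([OH:4])C1>>[H][H].OC1C[C:5](=[O:4])C1` is the first reaction and `C#C[N:1](C)[CH2:6][NH:3][CH:2]=C>>[NH:3]=[CH2:6].C#C[N:1](C)[CH:2]=C` is the second reaction.

I begin with the starting molecule of the first reaction. It is a four-membered carbon ring. Two opposite ring carbons each carry a hydroxyl group. The two ring carbons between them are methylene groups. One of the hydroxyl-bearing carbons is labelled C5. It carries H5 and O4, and O4 carries H4. The other hydroxyl group has no label, and I note it as unchanged on both sides. The remaining hydrogens sit on the ring carbons and on that unlabelled oxygen, and they stay where they are.

Now the starting molecule of the second reaction. It is an open chain with no ring. N1 has three carbon neighbours: a methyl group, an ethynyl group and C6. C6 is a methylene group that links N1 to N3. N3 also carries a hydrogen and a vinyl group. C2 is the vinyl carbon bonded to N3. I have two nitrogens on one methylene carbon, with the vinyl group attached to one of them.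

Next I go through the changes, bond by bond, starting with the ring. C5-H5 breaks. O4-H4 breaks. H4-H5 forms, and the right side shows a hydrogen molecule. O4-C5 rises to a double bond, and C5 is now a ketone carbon. The ring is still there, with four members, and the unlabelled hydroxyl group still sits on the carbon opposite C5. What is new at the end is a carbonyl group in the ring and the hydrogen molecule.

Then the chain. N3-C2 breaks. C6-N1 breaks. N1-C2 forms. C6-N3 rises to a double bond. I follow the vinyl group: it starts on N3 and ends on N1. N1 keeps its methyl and ethynyl groups, and the vinyl group now stands where C6 stood. C6 and N3 come away as a small imine. N3 keeps its hydrogen and C6 keeps its hydrogens. Every hydrogen in this chain stays on the atom that carries it in the drawing: on the alkyne end, on the methyl group, on the vinyl group, on C6 and on N3. What is new at the end is a carbon-nitrogen double bond and a nitrogen that bears the vinyl group.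

I count what the two drawings share. In each, two bonds break, one bond forms, and one further bond rises to a double bond. In each, the reacting atoms form a ring of four atoms at the transition state. Each right side shows a new double bond from carbon to a heteroatom: carbon to oxygen in the first reaction, carbon to nitrogen in the second reaction.

I count where they part. The first starting molecule has a ring, two oxygens and only single bonds. The second starting molecule has no ring, two nitrogens, a triple bond and a double bond. The new double bond of the first reaction stays on the ring. The new double bond of the second reaction goes off in the small imine.

Laying the two drawings next to each other, I note that in the first reaction a hydrogen is among the atoms whose bonds form or break, in the second reaction none is; both start from one molecule and end as more than one; the two are paired because their electronic barriers lie within 5.0 kcal/mol, their heavy atoms within three, they share no molecule and are not of one class.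

Back to the labels. H5 sits on C5, H4 sits on O4, and C5 and O4 are bonded to each other. In the chain, N1 and N3 both sit on C6, and C2 sits on N3.

The level is ωB97M-V/def2-TZVP on geometries from B3LYP-D3(BJ)/def2-SVP in the gas phase throughout; each barrier is counted from the minimum at the reactant end of the path. Zero-point and thermal terms come from a frequency calculation at B3LYP-D3(BJ)/def2-SVP, at 298.15 K.

The first reaction's barrier in kcal/mol: electronic energy 88.4; with zero-point energy 82.4; enthalpy 82.2; free energy (harmonic, 1 atm) 82.5; free energy (low modes after Grimme, 1 M) 82.5.

From electronic energy to free energy, the second reaction's barrier in kcal/mol reads 83.5 (electronic energy), 81.4 (zero-point energy added), 80.7 (enthalpy), 83.2 (free energy, harmonic, 1 atm), 82.5 (free energy, low modes after Grimme, 1 M).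

From 1 atm to 1 M neither free-energy barrier moves: in each reaction one species becomes one saddle point. Apart from the standard state, the last step moves the first reaction's barrier by 0.0 and the second's by -0.7 kcal/mol: the low modes' treatment after Grimme.

In electronic energy the first reaction's barrier is the higher by 4.9 kcal/mol; in free energy (low modes after Grimme, 1 M) the two lie within 1.0 kcal/mol of each other: the gap has closed to within that mark.

Zero-point energy changes the first reaction's barrier less the second's by -3.9, the step to enthalpy by +0.5, the step to free energy by -2.2 and the last step by +0.7 kcal/mol: -4.9 kcal/mol in all, from +4.9 kcal/mol in electronic energy to 0.0 kcal/mol in free energy (low modes after Grimme, 1 M); a plus raises the first reaction's barrier against the second's.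

Of the four steps zero-point energy moves the gap most; among pairs of this kind (a hydrogen at the changing bonds in one reaction alone; both from one molecule to more than one) chosen as this one is, computed alike, in which one step leads at all, it is that step in 81 of every 100; the parts of zero-point energy and of the last step have opposite signs.

With zero-point energy the first reaction's barrier changes by -6.0 and the second reaction's by -2.1 kcal/mol: the lower step is the first reaction's.

C5-H5 breaks on the ring, at the carbon that also carries O4.

The drawings show eight bonds to hydrogen at the start of the first reaction and ten at the start of the second.

The first reaction has eight modes above 2,500 cm-1 in the reactant and six at the saddle point; the second has ten and ten; in both the first count equals the number of bonds to hydrogen atoms; the first reaction has two such modes fewer at its saddle point and two bonds to hydrogen that break, C5-H5 and O4-H4; the second reaction has none fewer and none that breaks.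

Of the two zero-point steps the modes above 2,500 cm-1 give -9.7 in the first reaction and -0.1 kcal/mol in the second, the lower in the first reaction; all other modes together give +3.7 in the first and -2.0 kcal/mol in the second.

The zero-point step is the lower where a hydrogen is among the atoms whose bonds form or break, as in 82 of 100 pairs of this kind; here every pair of the kind is counted, whichever step leads, and only the two zero-point steps are compared.

The modes above 2,500 cm-1 are the stretches of the bonds to hydrogen; in the first reaction the two bonds to hydrogen that break have no such stretch at the saddle point, and these stretches' zero-point energy comes off the barrier; all other modes together close again 5.7 kcal/mol of the gap of 9.6 kcal/mol that the modes above 2,500 cm-1 put between the two zero-point steps.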